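A: How high is the barrier to turning this molecule about its central bond?

B: Begin with the drawing. `COc1cc[c:1]([O:11]C)[c:9]([c:7]1[N+]([O-])=[O:5])-[c:8]1[n:3]c2sc(c(n2[c:4]1/[CH:2]=[N:10]/N=C(N)N)C)C`

A: I see a benzene ring joined through C9-C8 to a fused system of imidazole and thiazole rings. The thiazole ring carries a pair of methyl groups, and the benzene ring carries a further methoxy group beside the nitro group.

B: Behind both geometries and energies stands the neural network potential OrbMol v2. Take C9-C8 as the axis.

A: What sits on either side of it?

B: Of the four atoms beside the axis, C4 bears an alkene or imine carbon, N3 is bare, C1 bears a methoxy group and C7 bears a nitro group. The methoxy group on C1 is joined through O11, and O5 belongs to the nitro group on C7. C2 holds H2 and is joined to N10, and a guanidine group hangs from the nitrogen after N10.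

A: What kind of motion is this?

B: No bond forms or breaks: this is a turn around the bond that joins two aromatic rings, by way of the flat form.

A: Which atoms meet on the way?

B: In the flat form C1 lines up with N3, and C7 with C4. A second flat form, C1 beside C4, was left out.

A: How far do the rings turn?

B: The twist of one ring against the other moves from about 75° through 0° at the top to about 70°. The torsion angle C1-C9-C8-C4 is -179° at the top.

A: Does anything else move?

B: The group joined through C4-C2 turns as well.

A: What are the contacts at the top?

B: On the edge where C1 faces N3, the closest contact at the top is O11···N3 at 2.50 Å. At the top, where C7 meets C4, O5···H2 is down to 2.46 Å.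

A: Does the frame give way?

B: At the top the angle C7-C9-C8 comes to 125°; it is 121° at the outset and 121° at the finish. At the outset C9-C8 is 1.48 Å, at the top 1.50 Å, at the finish 1.48 Å.

A: What stands behind these figures?

B: The potential aims to copy ωB97M-V/def2-TZVPD.

A: Where is the zero?

B: Values are gas-phase electronic energy, measured from the starting form. The molecule makes a climb of 17.6 kcal/mol to the saddle point. The barrier belongs to one initial conformer.

A: And the finish?

B: Counted from the start, the final form is 1.9 kcal/mol higher. From there the molecule faces a barrier of 15.7 kcal/mol for the way back.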